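`CC(C)[C:6]1=[CH:1][C@@H:9]([B:5](C)C)[CH:2]=[CH:8]1`

Student: People quote "the barrier" of a boryl shift as if there were one number, so which number is it?

Tutor: Let us begin with the bonds, and the number can wait. B5-C9 breaks and B5-C2 forms, so the dimethylboryl group moves from one ring carbon to another. Here is the step as drawn: `CC(C)[C:6]1=[CH:1][C@@H:9]([B:5](C)C)[CH:2]=[CH:8]1>>CC(C)[C:6]1=[CH:8][C@H:2]([B:5](C)C)[CH:9]=[CH:1]1`. The ring has five atoms, and an isopropyl group stands on C6. In the reactant the boron is bonded to C9, whose ring neighbours are C1 and C2, and the ring double bonds are C6-C1 and C2-C8. In the product the boron is bonded to C2, whose ring neighbours are C8 and C9. The double bonds shift as well: C6-C1 drops to a single bond, C2-C8 drops to a single bond, C9-C1 rises to a double bond and C8-C6 rises to a double bond.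

As drawn, from left to right, this step is a [1,5]-sigmatropic shift of a boryl group around a cyclopentadiene ring. The two sides of this step are mirror images of one molecule, which a drawing without stereo marks does not show: the step is degenerate.

Your question now takes a definite form. How high is the saddle point between the two ends? Does that height stay put when the kind of energy changes? And from which point is it counted?

We need a convention before any figure: energies are given in electronic energy at ωB97M-V/def2-TZVP//B3LYP-D3(BJ)/def2-SVP in the gas phase, unless something else is named, and a barrier is counted from the reactant at its lowest located minimum. With that settled, the saddle point has a barrier of 5.2 kcal/mol in electronic energy above the reactant at its lowest located minimum at ωB97M-V/def2-TZVP//B3LYP-D3(BJ)/def2-SVP in the gas phase. Hold on to this value while we change one thing at a time.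

Zero-point energy is the vibrational energy that a molecule keeps even at absolute zero. Once that term is included, the step shows a barrier of 4.9 kcal/mol in electronic energy with zero-point energy above the reactant at its lowest located minimum at ωB97M-V/def2-TZVP//B3LYP-D3(BJ)/def2-SVP in the gas phase. Enthalpy comes next, and there the step has a barrier of 4.5 kcal/mol in enthalpy above the reactant at its lowest located minimum at ωB97M-V/def2-TZVP//B3LYP-D3(BJ)/def2-SVP in the gas phase. Stated as a shift, going from electronic energy to enthalpy at B3LYP-D3(BJ)/def2-SVP in the gas phase moves the barrier, counted from the reactant at its lowest located minimum, by 0.7 kcal/mol, which counts as about the same.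

Now we turn to free energy. The harmonic treatment yields a barrier of 5.5 kcal/mol in free energy (harmonic, 1 atm) above the reactant at its lowest located minimum at ωB97M-V/def2-TZVP//B3LYP-D3(BJ)/def2-SVP in the gas phase. Changing the standard state gives a barrier of 5.5 kcal/mol in free energy (harmonic, 1 M) above the reactant at its lowest located minimum at ωB97M-V/def2-TZVP//B3LYP-D3(BJ)/def2-SVP in the gas phase. The low modes are the next setting to change, and their treatment yields a barrier of 5.3 kcal/mol in free energy (low modes after Grimme, 1 atm) above the reactant at its lowest located minimum at ωB97M-V/def2-TZVP//B3LYP-D3(BJ)/def2-SVP in the gas phase. Stated as a shift, going from electronic energy to free energy (low modes after Grimme, 1 atm) at B3LYP-D3(BJ)/def2-SVP in the gas phase moves the barrier, counted from the reactant at its lowest located minimum, by 0.1 kcal/mol, which counts as about the same. With the low modes and the standard state both changed, the step has a barrier of 5.3 kcal/mol in free energy (low modes after Grimme, 1 M) above the reactant at its lowest located minimum at ωB97M-V/def2-TZVP//B3LYP-D3(BJ)/def2-SVP in the gas phase.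

That leaves the third question, the place where the count starts. A second starting point lies on the path itself, and from it the step shows a barrier of 4.5 kcal/mol in electronic energy above the minimum at the reactant end of the path at ωB97M-V/def2-TZVP//B3LYP-D3(BJ)/def2-SVP in the gas phase.

Last, where does the step lead? The step shows a -0.2 kcal/mol reaction energy in electronic energy between the minima at the two ends of the path at ωB97M-V/def2-TZVP//B3LYP-D3(BJ)/def2-SVP in the gas phase. It carries a -0.2 kcal/mol reaction energy in electronic energy between the minima at the two ends of the path at B3LYP-D3(BJ)/def2-SVP in the gas phase.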